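In `CC(=O)OC[C:3](=[C:7]=[O:1])[C:10](C)=[O:9].FC(F)(F)[CH:2]=[O:5]>>CC(=O)OC[C:3]1=[C:10](C)[O:9][C@H:2](C(F)(F)F)[O:5][C:7]1=[O:1]`, C3 carries a methylene group with an acetate ester on it. C3 is also bonded to two further carbons: the ketene carbon C7, which is double bonded to O1, and C10, which bears a methyl group and is double bonded to O9. In the second molecule, C2 bears a trifluoromethyl group and one hydrogen and is double bonded to O5. Two bonds form, O9-C2 and C7-O5. C10-C3 rises to a double bond, while O9-C10, C3-C7 and C2-O5 each drop to a single bond. The drawn product holds a six-membered ring.

The step drawn here, read from left to right, is a [4+2] cycloaddition of an alpha-oxoketene with a carbonyl compound to a 1,3-dioxin-4-one.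

From the structures one would expect O5 to attack C7 through a lone pair. The forecaster judged C7 to be the most electrophilic atom of the ketene. The trifluoromethyl group should weaken O5 as a nucleophile, but it should also make C2 strongly electrophilic toward O9. The forecaster reasoned that O5 and C7 would be the best matched pair. The forecaster reasoned that the charge reaching O1 would spread over the acyl system. C7-O5 was therefore expected to change before O9-C2. The forecaster pictured O9-C2 closing after the saddle point, so the single transition state should lead into a path of two stages. A central transition state was expected. The forecaster reasoned that a reactive ketene carbon would keep the barrier low.

The level is B3LYP-D3(BJ)/def2-SVP in the gas phase and the energies are given in electronic energy, unless something else is named; a barrier is counted from the complex of the two partners. The charges are IAO charges and the bond orders are of Wiberg's kind, in the IAO basis.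

The atoms to watch are O9, C2, C7 and O5: at 3% of the stretch of the path in which the bonds change the electronic energy at B3LYP-D3(BJ)/def2-SVP in the gas phase is 7.9 kcal/mol above the complex of the two partners, with O9-C2 at 2.28 Å (bond order 0.11), C7-O5 at 2.48 Å (0.04).

Where does the transition state lie? The transition state comes at 36% of the stretch of the path in which the bonds change. The blind forecast that the transition state would be central does not hold: judged by how far the bond changes have come, the transition state is early.

How high is the saddle point? The calculation gives a barrier of 10.8 kcal/mol in electronic energy above the complex of the two partners at B3LYP-D3(BJ)/def2-SVP in the gas phase. Beside it stands a barrier of 12.7 kcal/mol in electronic energy above the complex of the two partners at ωB97M-V/def2-TZVP//B3LYP-D3(BJ)/def2-SVP in the gas phase. The blind forecast of 11.0 kcal/mol for the barrier in electronic energy above the complex of the two partners at B3LYP-D3(BJ)/def2-SVP in the gas phase was 0.2 kcal/mol too high, which counts as a hit.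

In what sequence do the two new bonds change? O9-C2 is half changed at 50% of the stretch of the path in which the bonds change, and C7-O5 is half changed at 55% of that stretch. The blind forecast that C7-O5 would change before O9-C2 along the path stays open: the calculation does not settle it. The forecast that the path would run in two stages does not hold: the path runs in one stage.

The next look goes to O9-C2 and C7-O5 again: at 99% of the stretch of the path in which the bonds change the electronic energy at B3LYP-D3(BJ)/def2-SVP in the gas phase is 15.4 kcal/mol below the complex of the two partners, with O9-C2 at 1.43 Å (bond order 0.90), C7-O5 at 1.42 Å (0.90).

The point at 99% of that stretch is not the path's end: its energy stands 6.9 kcal/mol above the minimum at the product end of the path. The step has a -22.3 kcal/mol reaction energy in electronic energy between the minima at the two ends of the path at B3LYP-D3(BJ)/def2-SVP in the gas phase.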